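`Cl[B:9](Cl)[CH2:2]/[CH:7]=[CH:3]/C1CCCC1`

In the reactant, B9 carries two chlorines and sits on the methylene carbon C2. C2 is joined to C7, and C7 is double-bonded to C3, which bears the cyclopentyl ring and one hydrogen. Drawn in full, the step is `Cl[B:9](Cl)[CH2:2]/[CH:7]=[CH:3]/C1CCCC1>>Cl[B:9](Cl)[C@H:3](C1CCCC1)[CH:7]=[CH2:2]`.

As drawn, from left to right, this step is a 1,3-borotropic shift of an allylboron compound.

What has to change? B9-C3 forms and B9-C2 breaks. C2-C7 rises to a double bond and C7-C3 drops to a single bond. In the product, boron with its two chlorines sits on C3 beside the ring, and C2 is a methylene end.

What should the chlorines do to the climb? The forecaster reasoned that the lone pairs of the two chlorines would blunt the empty orbital on boron as an acceptor. It expected a barrier above that of a boron with alkyl groups. And what should the exchange of bonds cost? The forecaster argued that giving up an internal disubstituted alkene for a terminal monosubstituted one would cost energy. It thought the new secondary boron-carbon bond would gain nothing in return. It expected the step to be mildly uphill.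

How high is the climb, and counted how? Unless something else is named, an energy here is an electronic energy at ωB97M-V/def2-TZVP on geometries from B3LYP-D3(BJ)/def2-SVP in the gas phase and a barrier is counted from the reactant at its lowest located minimum. The calculation finds a barrier that comes to 20.6 kcal/mol in electronic energy above the reactant at its lowest located minimum at ωB97M-V/def2-TZVP//B3LYP-D3(BJ)/def2-SVP in the gas phase. On that height, the blind forecast of 18.0 kcal/mol for the barrier in electronic energy above the reactant at its lowest located minimum at ωB97M-V/def2-TZVP//B3LYP-D3(BJ)/def2-SVP in the gas phase came out 2.6 kcal/mol too low.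

Is a bare electronic figure enough? Zero-point energy is the vibrational energy that a molecule keeps even in its lowest state. Counting it leaves a barrier that comes to 20.3 kcal/mol in electronic energy with zero-point energy above the reactant at its lowest located minimum at ωB97M-V/def2-TZVP//B3LYP-D3(BJ)/def2-SVP in the gas phase. Enthalpy comes next, with a barrier that comes to 19.7 kcal/mol in enthalpy above the reactant at its lowest located minimum at ωB97M-V/def2-TZVP//B3LYP-D3(BJ)/def2-SVP in the gas phase. Free energy is the next question, and the harmonic treatment yields a barrier that comes to 22.7 kcal/mol in free energy (harmonic, 1 atm) above the reactant at its lowest located minimum at ωB97M-V/def2-TZVP//B3LYP-D3(BJ)/def2-SVP in the gas phase. Handling the low modes separately yields a barrier that comes to 21.5 kcal/mol in free energy (low modes after Grimme, 1 atm) above the reactant at its lowest located minimum at ωB97M-V/def2-TZVP//B3LYP-D3(BJ)/def2-SVP in the gas phase. What of the standard state? The harmonic count now shows a barrier that comes to 22.7 kcal/mol in free energy (harmonic, 1 M) above the reactant at its lowest located minimum at ωB97M-V/def2-TZVP//B3LYP-D3(BJ)/def2-SVP in the gas phase. The count with the low modes handled separately shows a barrier that comes to 21.5 kcal/mol in free energy (low modes after Grimme, 1 M) above the reactant at its lowest located minimum at ωB97M-V/def2-TZVP//B3LYP-D3(BJ)/def2-SVP in the gas phase.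

Does the figure depend on the method applied to the same structures? Keeping the structures of the saddle point and of the minima on both sides as B3LYP-D3(BJ)/def2-SVP gave them, the barrier in electronic energy above the reactant at its lowest located minimum in the gas phase is 23.3 kcal/mol at B3LYP-D3(BJ)/def2-SVP, 25.9 kcal/mol at B3LYP/6-31G(d), 19.2 kcal/mol at M06-2X/def2-TZVP, 22.0 kcal/mol at ωB97X-D/def2-TZVP and 20.6 kcal/mol at ωB97M-V/def2-TZVP. How far does each method sit from the one that supplied the geometries? First, with B3LYP-D3(BJ)/def2-SVP as the reference, B3LYP/6-31G(d)//B3LYP-D3(BJ)/def2-SVP gives a barrier, counted from the reactant at its lowest located minimum, that is 2.6 kcal/mol higher, in electronic energy in the gas phase. Next, with B3LYP-D3(BJ)/def2-SVP as the reference, M06-2X/def2-TZVP//B3LYP-D3(BJ)/def2-SVP gives a barrier, counted from the reactant at its lowest located minimum, that is 4.1 kcal/mol lower, in electronic energy in the gas phase. Then, with B3LYP-D3(BJ)/def2-SVP as the reference, ωB97X-D/def2-TZVP//B3LYP-D3(BJ)/def2-SVP gives a barrier, counted from the reactant at its lowest located minimum, that is 1.3 kcal/mol lower, in electronic energy in the gas phase.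

Where does the step lead? The calculation gives a 2.0 kcal/mol reaction energy in electronic energy between the minima at the two ends of the path at B3LYP-D3(BJ)/def2-SVP in the gas phase. The path ends with a 1.8 kcal/mol reaction energy in electronic energy between the minima at the two ends of the path at ωB97M-V/def2-TZVP//B3LYP-D3(BJ)/def2-SVP in the gas phase. The two species show a 1.8 kcal/mol reaction energy in electronic energy between the reactant and the product, each at its lowest located minimum at ωB97M-V/def2-TZVP//B3LYP-D3(BJ)/def2-SVP in the gas phase. The blind forecast of 3.5 kcal/mol for the reaction energy in electronic energy between the reactant and the product, each at its lowest located minimum at ωB97M-V/def2-TZVP//B3LYP-D3(BJ)/def2-SVP in the gas phase came out 1.7 kcal/mol too high, which counts as a hit.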